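Step to work through: `CC[N+:6](=[CH2:3])[O-:5].FC(F)(F)[N:8]=[CH2:1]>>CC[N:6]1[CH2:3][CH2:1][N:8](C(F)(F)F)[O:5]1`. The step drawn here, read from left to right, is a 1,3-dipolar cycloaddition of a nitrone to an imine. This way round is one of two ways in which these two partners could add; calculation alone does not settle which way such partners take in an experiment.

Bonds to make: C3-C1, which joins the two carbons, and O5-N8, which joins the oxygen of one partner to the nitrogen of the other. Nothing is drawn as breaking outright; the double bonds pay for the new bonds. C3-N6 drops to a single bond, and C1-N8 drops to a single bond. The nitrone `[CH2:3]=[N+:6]([O-:5])CC` has N6 at its centre, carrying an ethyl group, the methylene carbon C3 and the oxygen O5, with a formal positive charge on N6 and a formal negative charge on O5. The imine `[CH2:1]=[N:8]C(F)(F)F` has the methylene carbon C1 on N8, and N8 carries the trifluoromethyl group. The product `CC[N:6]1[CH2:3][CH2:1][N:8](C(F)(F)F)[O:5]1` has no formal charges, and its five-membered ring runs O5, N6, C3, C1, N8 and back to O5, which puts the oxygen between the two nitrogens. The transition state is endo: the trifluoromethyl group on N8 points to the side of N6.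

The structures are the gas-phase ones throughout, and a solvent model is laid on them in single-point calculations; each barrier stands above the separated molecules; the barriers told here are electronic energies, all at B3LYP-D3(BJ)/def2-SVP. For this step the calculation gives a barrier of 7.3 kcal/mol in the gas phase and of 6.2 kcal/mol in a conductor-like polarizable continuum model of acetonitrile, and the shift is -1.1 kcal/mol. In the class as counted, 63 steps, the median shift of the barrier is +3.7 kcal/mol; eight of ten lie between +2.4 kcal/mol and +4.8 kcal/mol; this step, itself not counted, lies below that span; like most steps that carry a note of their own, this step was left out of the count. Turning to a further step of this class, the class's rule gives that step's barrier in the conductor-like model of acetonitrile as the one in the gas phase plus 3.7 kcal/mol; the margin on that is 1.3 kcal/mol (so far does the span reach from its median); the margin speaks of the shift alone and leaves open whether the continuum model is right. For the step at hand, 7.3 kcal/mol plus 3.7 kcal/mol gives 11.0 kcal/mol, while the conductor-like model of acetonitrile gives 6.2 kcal/mol, so that 4.8 kcal/mol lies between the two, outside the margin; without the 3.7 kcal/mol of the rule the gap is 1.1 kcal/mol, the smaller of the two: here the 3.7 kcal/mol takes the estimate further off.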